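The bond that has to break in `CC(=O)[C:9]1=[N:1][C@H:2](C)[CH2:4]1>>CC(=O)[C:9](/[N:1]=[CH:2]\C)=[CH2:4]` is C4-C2. C4-C9 rises to a double bond, N1-C2 rises to a double bond, and C9-N1 drops to a single bond. As drawn, from left to right, this step is a four-electron ring opening of a 1-azetine. The reactant holds a ring of four atoms, one of them nitrogen. C9, joined to N1 by the ring's double bond, carries the acetyl group; C2 carries a methyl group and one hydrogen; C4 is the methylene carbon that links C2 to C9. With C4-C2 broken, an open chain runs from C4 through C9 and N1 to C2, and the acetyl group stays on C9. The carbon-nitrogen double bond of the reactant lies between C9 and N1; in the product it lies between N1 and C2, and C4 has become a methylene end doubly bonded to C9. The reactant has two double bonds, the product three. No bond of the acetyl group is among those that change.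

What the structures leave open is the course of these changes along the path, and its energy. What follows is electronic energy at B3LYP-D3(BJ)/def2-SVP in the gas phase wherever nothing else is named, with each barrier counted from the minimum at the reactant end of the path. Throughout, bond orders are Wiberg bond orders in the IAO basis. How many stages does the path pass through? The path has a single stage. The bond to watch along it is C4-C2, the one bond that breaks. At 23% of the stretch of the path in which the bonds change the electronic energy at B3LYP-D3(BJ)/def2-SVP in the gas phase is 29.3 kcal/mol above the minimum at the reactant end of the path, with C4-C2 at 1.96 Å (bond order 0.81). Where does the transition state lie? The transition state lies at 46% of the stretch of the path in which the bonds change, and judged by how far the bond changes have come, the transition state is central. How high does it stand? The calculation gives a 37.6 kcal/mol barrier in electronic energy above the minimum at the reactant end of the path at B3LYP-D3(BJ)/def2-SVP in the gas phase. Beside it stands a 41.2 kcal/mol barrier in electronic energy above the minimum at the reactant end of the path at ωB97M-V/def2-TZVP//B3LYP-D3(BJ)/def2-SVP in the gas phase. Where on the path does the change in C4-C2 reach its midpoint? C4-C2 is half changed at 48% of the stretch of the path in which the bonds change. The same bond, C4-C2, is the one to read again beyond the transition state. At 96% of the stretch of the path in which the bonds change the electronic energy at B3LYP-D3(BJ)/def2-SVP in the gas phase is 13.8 kcal/mol above the minimum at the reactant end of the path, with C4-C2 at 2.56 Å (bond order 0.11). The point at 96% of that stretch is not the path's end: its energy stands 20.1 kcal/mol above the minimum at the product end of the path. The step carries a -6.3 kcal/mol reaction energy in electronic energy between the minima at the two ends of the path at B3LYP-D3(BJ)/def2-SVP in the gas phase.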